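`C/[N:6]=[CH:3]/[O:2][C:5](=O)C(F)F`

Same skeleton in both reactions: N6 carries a methyl group and is double-bonded to C3, C3 carries one hydrogen and is single-bonded to O2, and O2 is bonded to C5, a carbon that also has a carbonyl oxygen. The step moves C5 from O2 over to N6, drawn here for the difluoromethyl member: `C/[N:6]=[CH:3]/[O:2][C:5](=O)C(F)F>>C[N:6]([CH:3]=[O:2])[C:5](=O)C(F)F`. N6-C5 forms and O2-C5 breaks. In the drawing, C3-O2 rises to a double bond and C3-N6 drops to a single bond. The product has N6 bearing the methyl group and two carbonyl groups.

The one change is the group on C5. The reactant `C/[N:6]=[CH:3]/[O:2][C:5](=O)C(F)F` has a difluoromethyl group there, and `C/[N:6]=[CH:3]/[O:2][CH:5]=O` has a hydrogen. C5 gains one bond and loses another: the change sits directly on a reacting atom, at the shared end of both bonds in play.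

Questions to keep open. What happens to the barrier? At each transition state, how do the bond to O2 and the bond to N6 stand against each other? How evenly do they change? What charge sits on the two atoms of the new bond? Where does the step end?

Convention for these notes: barriers are counted from the reactant at its lowest located minimum; unless something else is named they are given in electronic energy, in the gas phase, at ωB97M-V/def2-TZVP//B3LYP-D3(BJ)/def2-SVP. For the barrier itself, from the hydrogen member to the difluoromethyl member the barrier in electronic energy above the reactant at its lowest located minimum at ωB97M-V/def2-TZVP//B3LYP-D3(BJ)/def2-SVP in the gas phase goes down by 7.3 kcal/mol, from 23.8 kcal/mol to 16.5 kcal/mol.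

Now the two transition states, member by member. Bond orders are Wiberg bond orders in the IAO basis and charges are IAO charges, at B3LYP-D3(BJ)/def2-SVP. On the place of the saddle point along the path, the transition state is central in both members. Overall progress comes next: the two members are about the same in the mean share of their change in bond order that the two forming and breaking bonds have made and the charge on O2, all at the transition state.

Now the two bonds at C5, starting with the one that breaks, O2-C5, and setting it beside the new one, N6-C5. In the calculation, at the transition state of the difluoromethyl member, O2-C5 and N6-C5 are about equally far along. How evenly does each member change its bonds? Here the synchronicity at the transition state of the difluoromethyl member, 0.97, is larger than that at the transition state of the hydrogen member, 0.89.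

C5 carries the varied group. The next thing to look at is the charge on that atom. The calculation finds that the charge on C5 at the transition state of the difluoromethyl member, 0.46 e, is more positive than that at the transition state of the hydrogen member, 0.37 e. Across the new bond sits N6, and there the charge on N6 at the transition state of the difluoromethyl member, -0.23 e, is more positive than that at the transition state of the hydrogen member, -0.26 e.

Now the end of the step, the product with both carbonyl groups on N6. Computed for the pair, the reaction energy in electronic energy between the separate, relaxed molecules of the two sides at ωB97M-V/def2-TZVP//B3LYP-D3(BJ)/def2-SVP in the gas phase for the hydrogen member, -20.7 kcal/mol, is lower than that for the difluoromethyl member, -19.2 kcal/mol.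

Last look at the barrier pair, to set beside the first one: the barrier in electronic energy above the reactant at its lowest located minimum at B3LYP-D3(BJ)/def2-SVP in the gas phase for the difluoromethyl member, 14.9 kcal/mol, is lower than that for the hydrogen member, 22.8 kcal/mol.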